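The bonds to break and the bonds to re-order can all be read off the drawn reaction: `COc1ccccc1[C:9]1=[CH:5][C@H:8](C)[C:3](=[O:6])[CH2:1]1>>COc1ccccc1[C:9](/[CH:5]=[CH:8]/C)=[CH2:1].[C-:3]#[O+:6]`. As drawn, from left to right, this step is a cheletropic loss of carbon monoxide from a cyclic ketone to a diene.

The starting ketone, `COc1ccccc1[C:9]1=[CH:5][C@H:8](C)[C:3](=[O:6])[CH2:1]1`, has a five-membered carbon ring, and going around it one meets C3, C8, C5, C9 and C1. C3 is the carbonyl carbon, double-bonded to O6, and its two ring neighbours are C8 and C1. C8 is a stereocentre: it carries one hydrogen and a methyl group, and its other ring neighbour is C5. C1 is a plain methylene carbon between C3 and C9. C5 and C9 share the one ring double bond. C5 carries one hydrogen, and C9 carries the aryl group, a benzene ring with a methoxy group ortho to the point of attachment. The aryl ring, its methoxy group and the methyl group on C8 stay off the list of changing bonds.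

Two bonds break, C8-C3 and C1-C3, the two ring bonds at the carbonyl carbon, and no new bond joins atoms that were apart. That takes C3 and O6 out of the ring as one molecule, carbon monoxide, `[C-:3]#[O+:6]`, where C3-O6 is a triple bond, with a formal negative charge on C3 and a formal positive charge on O6. The four ring atoms left behind make an open chain running C1, C9, C5, C8. C8-C5 rises to a double bond, C9-C1 rises to a double bond, and C5-C9 drops to a single bond. In the diene `[CH2:1]=[C:9](/[CH:5]=[CH:8]/C)c1ccccc1OC`, C1 is a methylene end, C9 keeps the aryl group, and C5 keeps its hydrogen. C8 now bears one hydrogen and the methyl group, which stands trans to C9 across C8-C5 as drawn.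

Counted from the reactant at its lowest located minimum; in this class one molecule passes through the saddle point; all at B3LYP-D3(BJ)/def2-SVP, geometries and harmonic frequencies too, as an ideal gas at 298.15 K and 1 atm. From electronic to Gibbs free energy a barrier adds three changes: zero-point energy, thermal enthalpy, and entropy times minus the temperature. A correction of -3.9 kcal/mol leads from 54.1 kcal/mol in electronic energy to 50.2 kcal/mol in free energy. By itself the entropy term is -1.6 kcal/mol: on one molecule's way to the saddle point, translation and nearly all rotation stay as they were. 383 reactions counted for the class: a median correction of -3.0 kcal/mol, four in five between -3.6 kcal/mol and -2.4 kcal/mol; here it lies under that range. A margin of 0.6 kcal/mol around the electronic barrier less 3.0 kcal/mol took in at least four in five of these reactions: keep it for a further reaction. What the median correction gives here, 51.1 kcal/mol, misses the computed 50.2 kcal/mol by 0.9 kcal/mol: outside the margin.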